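`c1ccc(C[N:8]=[N+:3]=[N-:6])cc1.FC(F)(F)[C:9]#[CH:1]>>FC(F)(F)[c:9]1[n:8](Cc2ccccc2)[n:3][n:6][cH:1]1`

`CC(C)(C)[N:8]=[N+:3]=[N-:6].FC(F)(F)[C:9]#[CH:1]>>CC(C)(C)[n:8]1[n:3][n:6][cH:1][c:9]1C(F)(F)F`

Taken from left to right as drawn, the one reaction is a 1,3-dipolar cycloaddition of an azide to an alkyne and so is the other.

One thing differs between the two reactions: the group on N8, benzyl in the benzyl member and tert-butyl in the tert-butyl member. The left-hand side of each member holds two molecules. One is an azide, its nitrogen chain running N8, N3, N6, with a formal plus charge on N3 and a formal minus charge on N6. The other is an alkyne with a triple bond between C9 and C1, the trifluoromethyl group on C9 and a hydrogen on C1.

The right-hand side is a single molecule, a five-membered ring of three nitrogens and two carbons, with no formal charges. The ring order is N8, N3, N6, C1, C9, closing back onto N8. Two bonds form, N8-C9 and N6-C1, and no bond breaks. C9-C1, triple on the left-hand side, and N8-N3 and N3-N6, double on the left-hand side, are ring bonds on the right-hand side.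

The varied group sits directly on N8, an atom whose bonds change, on both sides. In the benzyl member, a methylene carbon is bonded to N8 and carries the phenyl ring. In the tert-butyl member, N8 is bonded to a carbon carrying three methyl groups. On the right-hand side, N8 also holds C9, the ring carbon with the trifluoromethyl group.

Which member has the lower, that is the more negative, reaction energy is said only for differences above 1.0 kcal/mol; what is compared throughout is the electronic reaction energy at B3LYP-D3(BJ)/def2-SVP; the four numbers rest on the structures optimised in the gas phase; either member's reaction energy is a difference between the separate, relaxed molecules of the two sides: right-hand side less left-hand side.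

In the gas phase the reaction energy of the benzyl member is -81.0 kcal/mol and that of the tert-butyl member -76.4 kcal/mol, so that the benzyl member lies 4.6 kcal/mol lower.

For the reaction energy in a conductor-like polarizable continuum model of toluene the calculation returns -81.0 kcal/mol for the benzyl member and -76.4 kcal/mol for the tert-butyl member; the benzyl member's reaction energy is the lower of the two, by 4.6 kcal/mol.

The difference, the tert-butyl member's reaction energy less the benzyl member's, is itself a reaction energy: that of a formal exchange, the tert-butyl member's reaction run forwards and the benzyl member's run backwards.

On going from the gas phase to the conductor-like model of toluene the reaction energy of the benzyl member shifts by 0.0 kcal/mol, the one of the tert-butyl member by 0.0 kcal/mol; the difference is +4.6 kcal/mol both times: unchanged to the tenth.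

Within the class (420 counted pairs from 327 reactions), a pair's difference changes by a median of 0.2 kcal/mol, against 0.6 kcal/mol for a reaction energy alone, both as sizes; in eight pairs out of ten the change is 0.6 kcal/mol or less; a lower member can be named in the gas phase in 264 pairs: in the conductor-like model of toluene the same member is lower in 237, the other in none, and the call is too close in 27; this pair is part of that count.

If the pair is a new one of this class, no correction is applied: the difference in the gas phase is taken over in the conductor-like model of toluene, and eight times out of ten that misses by 0.6 kcal/mol or less; the lower member stays the lower in 237 of 264 pairs that can be ranked; for a single reaction energy the median shift is 0.6 kcal/mol, two times the difference's 0.2 kcal/mol or more; the counts compare one setting with the other and give no verdict on the continuum model.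

The rule holds exactly here: the difference is the same to the tenth at both settings; in the gas phase as in the conductor-like model of toluene, the lower reaction energy belongs to the benzyl member.

How often such an estimate holds was counted on some computed cases of the class; for further cases it may hold less often.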